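Problem as set: take the fragmentation `C=[C:1](O)[O:9][NH:4][OH:8]>>C=[CH:1]O.[O:8]=[NH+:4][O-:9]`. How high is the barrier, and how long are C1-H8, O8-H8 and C1-O9 at the transition state? The convention for the answer is this: unless something else is named, an energy here is an electronic energy at B3LYP-D3/TZVP in the gas phase, and a barrier is counted from the reactant as the data set optimised it on its own. The energies are the RGD1 data set's own, at B3LYP-D3/TZVP; the set assigned the saddle point to this reaction with a trained classifier and reports no path followed from it at a DFT level; bond orders and charges are ours, at B3LYP-D3(BJ)/def2-SVP on the data set's geometries.

Solution, beginning with the drawn structures. The reactant `C=[C:1](O)[O:9][NH:4][OH:8]` has a vinylic carbon C1 that carries a hydroxyl group, a terminal methylene group and the oxygen O9. From O9 the chain runs on to N4, then to O8, and O8 holds H8. On the product side there are two molecules, `C=[CH:1]O` and `[O:8]=[NH+:4][O-:9]`. In the first of them C1 holds the former H8 in the place where O9 stood. So C1-H8 forms, O8-H8 breaks and C1-O9 breaks. The atoms C1, O9, N4, O8 and H8 make up a ring of five atoms at the transition state, and the hydrogen sits between O8 and C1 within that ring.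

What kind of barrier should go with this? The forecaster reasoned that an unsaturated carbon is a poor acceptor for a hydrogen coming from oxygen. It reasoned that the hydroxyl and methylene groups would do little to steady the charge building up at C1. The forecaster argued that the carbon-oxygen bond to a trigonal carbon should be strong. The forecaster thought that a ring of this size would give imperfect overlap between the hydrogen and C1. Against all this, the forecaster held that the nitrogen-oxygen framework should rearrange its bonding readily, and that the departing oxygen should carry negative charge comfortably. A high barrier was therefore expected, though with some relief from those last two points.

For this step the calculation gives a barrier of 58.4 kcal/mol in electronic energy at B3LYP-D3/TZVP in the gas phase (above the reactant as the data set optimised it on its own). On the height, the blind forecast of 43.0 kcal/mol for the barrier in electronic energy at B3LYP-D3/TZVP in the gas phase (above the reactant as the data set optimised it on its own) came out 15.4 kcal/mol too low. The two sides of the equation differ by a reaction energy of 4.5 kcal/mol in electronic energy at B3LYP-D3/TZVP in the gas phase (between the molecules of the two sides, each as the data set optimised it on its own). For the back reaction the calculation gives a reverse barrier of 53.9 kcal/mol in electronic energy at B3LYP-D3/TZVP in the gas phase (above the separate products, each as the data set optimised it on its own).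

Next question: where does H8 sit between its two partners? The forecaster expected the hydrogen roughly in the middle but somewhat closer to the oxygen. It reasoned that the transfer to carbon would be less advanced than the cleavage of the carbon-oxygen bond.

The geometry of the saddle point shows lengths of 1.37 Å for C1-H8 and 1.25 Å for O8-H8 and 1.87 Å for C1-O9 at the transition state. On the forming bond, the forecast of 1.38 Å for C1-H8 came out 0.01 Å too long, which counts as a hit. On the breaking bond to hydrogen, the forecast of 1.22 Å for O8-H8 came out 0.03 Å too short, which counts as a hit.

How far has each bond come? A note to self on definitions: the bond orders are of Wiberg's kind, in the IAO basis and the charges are IAO charges, at B3LYP-D3(BJ)/def2-SVP on the data set's geometries. For the hydrogen transfer, C1-H8 has made 48% of its change in bond order at the transition state, and O8-H8 has made 47% of its change in bond order. At the transition state, C1-H8 and O8-H8 are about equally far along. For the carbon-oxygen cleavage, C1-O9 has made 54% of its change in bond order at the transition state. Over the whole set, the three forming and breaking bonds have made 50% of their change in bond order on average, and the saddle point is central. The calculation also gives a synchronicity of 0.95 at the transition state.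

Last, the two nitrogen-oxygen bonds inside the ring. The saddle point has N4-O8 with a bond order of 1.16 at the transition state and N4-O9 with a bond order of 1.22.

The answer: a barrier of 58.4 kcal/mol in electronic energy at B3LYP-D3/TZVP in the gas phase (above the reactant as the data set optimised it on its own); C1-H8 at 1.37 Å and O8-H8 at 1.25 Å and C1-O9 at 1.87 Å at the transition state.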